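`CC[N-:9]/[N+:8](C)=[N:6]/C.C[CH:4]=[CH2:3]`

N6-C4 and N9-C3 are the two bonds to make in `CC[N-:9]/[N+:8](C)=[N:6]/C.C[CH:4]=[CH2:3]>>CC[N:9]1[N:8](C)[N:6](C)[C@@H:4](C)[CH2:3]1`. Nothing is drawn as breaking outright: C4-C3 drops to a single bond, N6-N8 drops to a single bond, and the ring that closes holds five atoms, N9, N8, N6, C4 and C3. That drawing is the methyl member, with `C=CC` as the alkene partner of `CC[N-]/[N+](C)=N/C`. The other member swaps the methyl group for a methoxycarbonyl group, giving `C=CC(=O)OC`, and everything else stays put.

Note where the change sits: directly on C4, one end of the new bond N6-C4. C3, its neighbour, is one end of the new bond N9-C3. Open questions for later me: what happens to the barrier when the group changes? Which new bond responds at the transition state, the one on C4 or the one on its neighbour?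

Convention for the energies, written down once: unless something else is named, an energy here is an electronic energy at ωB97M-V/def2-TZVP on geometries from B3LYP-D3(BJ)/def2-SVP in the gas phase and a barrier is counted from the separated molecules. Now the barrier. In the calculation, going from the methoxycarbonyl member to the methyl member raises the barrier in electronic energy above the separated molecules at ωB97M-V/def2-TZVP//B3LYP-D3(BJ)/def2-SVP in the gas phase by 6.9 kcal/mol, from 11.8 kcal/mol to 18.7 kcal/mol.

On to the transition states. Each has the reacting atoms in a ring of five atoms and is exo; in the methoxycarbonyl member the carbonyl group on C4 is s-cis. Position on the path: the transition state is central in both members. One convention before the bonds: by bond order is meant the Wiberg bond order in the IAO basis, at B3LYP-D3(BJ)/def2-SVP.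

The group stands on C4. The bond to take up now is N6-C4. How long is it in each transition state? N6-C4 at the transition state of the methoxycarbonyl member, 2.22 Å, is longer than that bond at the transition state of the methyl member, 2.12 Å. And how much of its change has it made? The share of its change in bond order that N6-C4 has made at the transition state of the methyl member, 40%, is larger than that at the transition state of the methoxycarbonyl member, 34%.

Then N9-C3, at the methylene end. What length does the optimised structure have there? N9-C3 at the transition state of the methyl member, 2.15 Å, is longer than that bond at the transition state of the methoxycarbonyl member, 1.99 Å. And its progress? The share of its change in bond order that N9-C3 has made at the transition state of the methyl member, 40%, is smaller than that at the transition state of the methoxycarbonyl member, 49%.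

Inside each member now, the two bonds side by side. N6-C4 at the transition state of the methyl member, 2.12 Å, and N9-C3, 2.15 Å, are about the same, and N9-C3 and N6-C4 are about equally far along at the transition state of the methyl member. N6-C4 at the transition state of the methoxycarbonyl member, 2.22 Å, is longer than N9-C3, 1.99 Å.

Where does the step end? The reaction energy in electronic energy between the separate, relaxed molecules of the two sides at ωB97M-V/def2-TZVP//B3LYP-D3(BJ)/def2-SVP in the gas phase for the methoxycarbonyl member, -31.5 kcal/mol, is higher than that for the methyl member, -36.5 kcal/mol. Second look at the barriers: the barrier in electronic energy above the separated molecules at B3LYP-D3(BJ)/def2-SVP in the gas phase for the methoxycarbonyl member, 6.4 kcal/mol, is lower than that for the methyl member, 14.1 kcal/mol.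

Does the barrier go along with the N9-C3 distance in this pair?

In this pair the lower barrier in electronic energy above the separated molecules at ωB97M-V/def2-TZVP//B3LYP-D3(BJ)/def2-SVP in the gas phase goes with the shorter N9-C3 distance at the transition state.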